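The bonds to be made and broken stand in the labels of the reaction as drawn, `[Cl:4][C:2][Cl:9].Fc1c(F)c(F)c([C:7]#[C:8]c2ccccc2)c(F)c1F>>Fc1c(F)c(F)c([C:7]2=[C:8](c3ccccc3)[C@:2]2([Cl:4])[Cl:9])c(F)c1F`: C2-C7 and C2-C8 form, and no bond breaks. As drawn, from left to right, this step is an addition of a singlet carbene to an alkyne (a cyclopropene forms). On the left stand two separate molecules. One is dichlorocarbene, `[Cl:4][C:2][Cl:9]`: a single carbon, C2, bonded to two chlorine atoms, Cl4 and Cl9, and to nothing else. No atom in it carries a formal charge. The other is the alkyne `Fc1c(F)c(F)c([C:7]#[C:8]c2ccccc2)c(F)c1F`, whose triple bond joins C7 and C8. C7 carries a pentafluorophenyl group, and C8 an unsubstituted phenyl group. Fluorine occupies both positions next to the carbon attached to C7, and the three positions beyond them. Hydrogen occupies the five matching positions of the group at C8. On the right stands a single molecule, the cyclopropene `Fc1c(F)c(F)c([C:7]2=[C:8](c3ccccc3)[C:2]2([Cl:4])[Cl:9])c(F)c1F`, which holds every atom of the left side. It contains a three-membered ring. The ring atoms are C2, C7 and C8. C7-C8, a triple bond in the alkyne, is a double bond here. Each of C7 and C8 is bonded to C2, to the other, and to its aryl group. C2 now has four bonds, to Cl4, Cl9, C7 and C8, where the carbene has two. The comparison is of electronic energies in the gas phase; by reaction energy is meant the difference between the separate, relaxed molecules of the two sides; the geometries come from B3LYP-D3(BJ)/def2-SVP and stay the same at both levels. This step's reaction energy reads -67.4 kcal/mol at B3LYP/def2-SVP and -75.8 kcal/mol at B3LYP-D3(BJ)/def2-SVP: a shift of -8.4 kcal/mol. For this class (239 counted steps), shifts run from -7.8 kcal/mol to -3.3 kcal/mol in eight cases of ten, with a median of -4.7 kcal/mol; this step, one of those counted, lies under that span. As to a further step of the class, the class's rule gives that step's reaction energy at B3LYP-D3(BJ)/def2-SVP as the one at B3LYP/def2-SVP less 4.7 kcal/mol, allowing 3.1 kcal/mol, that span's farthest reach from its median; it is the shift's spread that the margin measures: how near either level comes to the true value is another matter. For this step the rule yields -67.4 kcal/mol less 4.7 kcal/mol, that is -72.1 kcal/mol; the value computed at B3LYP-D3(BJ)/def2-SVP is -75.8 kcal/mol; the two values lie 3.7 kcal/mol apart, outside the margin. B3LYP-D3(BJ)/def2-SVP puts this step's reaction energy too low: on the same geometries ωB97M-V/def2-TZVP gives -69.9 kcal/mol.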